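In `C[C:8](=[O:7])[CH:2]=[C:4]=[O:6].C[C:9](c1c(F)c(F)c(F)c(F)c1F)=[O:3]>>C[C:8]1=[CH:2][C:4](=[O:6])[O:3][C@@:9](C)(c2c(F)c(F)c(F)c(F)c2F)[O:7]1`, methyl groups sit on C8 and on C9, C9 also bears a pentafluorophenyl ring, and C2 carries one hydrogen and stands between C8 and C4. The step drawn here, read from left to right, is a [4+2] cycloaddition of an alpha-oxoketene with a carbonyl compound to a 1,3-dioxin-4-one. The oxoketene is an open chain: C8 is a ketone carbon with its carbonyl oxygen O7, and it is joined through C2 to the ketene carbon C4, which is doubly bonded to C2 on one side and to O6 on the other. The four atoms O7, C8, C2 and C4 make up the reacting chain, and its two ends are the oxygen O7 and the carbon C4. The partner is a ketone: C9 is doubly bonded to O3, and the ring on C9 carries fluorine on all five of its free positions. Two bonds form: O7-C9 joins the ketone oxygen of the oxoketene to the carbonyl carbon of the partner, and C4-O3 joins the ketene carbon to the carbonyl oxygen of the partner. No bond breaks. O7-C8 drops to a single bond, C9-O3 drops to a single bond, C2-C4 drops to a single bond, and C8-C2 rises to a double bond. The product holds a new six-membered ring with two oxygen atoms on one carbon. That carbon, C9, now bears O3, O7, its methyl group and the pentafluorophenyl ring, and C4 bears O3 and the carbonyl oxygen O6. Both barriers are electronic energies in the gas phase, counted from the complex of the two partners, on geometries from B3LYP-D3(BJ)/def2-SVP. At B3LYP-D3(BJ)/def2-SVP the saddle point lies 3.0 kcal/mol below the separated molecules and above the complex to which they first bind, 11.8 kcal/mol below them: the barriers here count from that complex. The depth of the complex is no sharp number here: in a double-zeta basis close partners borrow each other's basis functions, and that lowers both the complex and the transition state by a few kcal/mol against the separated molecules. Between B3LYP-D3(BJ)/def2-SVP and B3LYP-D3(BJ)/def2-TZVP this step's barrier moves by +1.3 kcal/mol: from 8.8 kcal/mol to 10.1 kcal/mol. Of its class 248 steps are computed alike: for them that move has a median of +1.7 kcal/mol, and eight of ten lie between +0.8 kcal/mol and +2.4 kcal/mol: this step lies inside that span. Add the class's median to a barrier at B3LYP-D3(BJ)/def2-SVP: in eight of ten or more of these steps the sum lay within 0.9 kcal/mol of the barrier at B3LYP-D3(BJ)/def2-TZVP; on a next step of the class allow for as much. For this step too the sum came within the allowance: 10.5 kcal/mol, 0.4 kcal/mol from its barrier at B3LYP-D3(BJ)/def2-TZVP; with nothing added the two barriers lie 1.3 kcal/mol apart; this step is one of the 248 steps counted.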